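`C[C@@:5]12[C@@H]([N+](=O)[O-])C[C@@H:6]([CH:7]=[N:2]1)[N:3]=[N:1]2>>C[C:5]1=[N:2][CH:7]=[CH:6]C[C@@H]1[N+](=O)[O-].[N:3]#[N:1]`

`C[C@@:5]12CC[C@@H:6]([CH:7]=[N:2]1)[N:3]=[N:1]2>>C[C:5]1=[N:2][CH:7]=[CH:6]CC1.[N:3]#[N:1]`

The pair shown is made of two reactions of a single class: each time, from left to right as drawn, a retro-Diels-Alder loss of dinitrogen from the bridged adduct of an azine and an alkene or allene.

Same in both members: the left-hand side is one bridged bicycle with C5 and C6 as bridgeheads and a methyl group on C5. Three bridges join those two atoms: the nitrogen pair N1 and N3, the pair N2 and C7, and a two-carbon chain. The right-hand side is two molecules, dinitrogen and a six-membered ring. Now the bond changes in the nitro member and the hydrogen member. Two bonds break: C5-N1 and N3-C6. N1-N3 is double on the left-hand side and triple on the right-hand side. C5-N2 rises to a double bond, C6-C7 rises to a double bond, and C7-N2 drops to a single bond. The changed group: the nitro member has a nitro group on the chain carbon bonded to C5, and the hydrogen member has a hydrogen atom in that position. So on the left-hand side the group sits next to C5. On the right-hand side it sits on that same carbon, next to C5, which now carries the double bond to N2. C6 is further off, with the methylene carbon of the chain between it and the group's carbon.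

Only the level changes; the reaction energies stay electronic and in the gas phase; a reaction energy is, for both members, the difference between the separate, relaxed molecules of the two sides, left-hand side subtracted from right-hand side; the structures of reactants and products were optimised once, at B3LYP-D3(BJ)/def2-SVP, and both levels use them; which member has the lower, that is the more negative, reaction energy is said only for differences above 1.0 kcal/mol.

The nitro member has a reaction energy of -33.0 kcal/mol at B3LYP-D3(BJ)/def2-SVP, the hydrogen member one of -31.6 kcal/mol; the nitro member's reaction energy is the lower of the two, by 1.4 kcal/mol.

Taken at B3LYP-D3(BJ)/def2-TZVP, the reaction energy is -38.8 kcal/mol in the nitro member's case and -37.2 kcal/mol in the hydrogen member's, so that the nitro member lies 1.6 kcal/mol lower.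

The difference, the hydrogen member's reaction energy less the nitro member's, is itself a reaction energy: that of a formal exchange, the hydrogen member's reaction run forwards and the nitro member's run backwards.

From B3LYP-D3(BJ)/def2-SVP to B3LYP-D3(BJ)/def2-TZVP, -5.8 kcal/mol is the shift of the nitro member's reaction energy and -5.6 kcal/mol that of the hydrogen member's; that takes the difference from +1.4 kcal/mol to +1.6 kcal/mol: a change of 0.2 kcal/mol.

For this class the count runs over 416 pairs, which draw on 385 reactions: by size, reaction energies shift by 5.7 kcal/mol in the median and differences change by 0.2 kcal/mol; eight in ten differences change by no more than 0.5 kcal/mol; a lower member can be named at B3LYP-D3(BJ)/def2-SVP in 191 pairs: at B3LYP-D3(BJ)/def2-TZVP the same member is lower in 182, the other in none, and the call is too close in 9; this pair is one of the pairs counted for the class.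

For one more pair from the class, the difference at B3LYP-D3(BJ)/def2-SVP serves as the estimate at B3LYP-D3(BJ)/def2-TZVP, to within 0.5 kcal/mol eight times out of ten; the ranking is kept in 182 of 191 ranked pairs; a difference changes by 0.2 kcal/mol in the median, a reaction energy on its own shifts by 5.7 kcal/mol: at least twice as much; the counts compare one setting with the other and give no verdict on either level.

Held against that rule, this pair's difference changes by 0.2 kcal/mol, within the rule's 0.5 kcal/mol; the ranking is the same both times: the nitro member lies lower at B3LYP-D3(BJ)/def2-SVP and at B3LYP-D3(BJ)/def2-TZVP.

How often such an estimate holds was counted on some computed cases of the class; for further cases it may hold less often.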